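`CO[C:2]([O:5][C@@H:1](C(C)=O)[CH:7]=[CH2:6])=[CH2:3]`

Groups at the reacting atoms, as drawn: C2 carries a methoxy group, C1 carries an acetyl group and one hydrogen, and C1 is a stereocentre. The reaction as drawn is `CO[C:2]([O:5][C@@H:1](C(C)=O)[CH:7]=[CH2:6])=[CH2:3]>>CO[C:2](=[O:5])[CH2:3][CH2:6]/[CH:7]=[CH:1]/C(C)=O`. The step drawn here, read from left to right, is a Claisen-type [3,3]-sigmatropic rearrangement of an allyl vinyl or allyl aryl ether, sulfide or amine.

The reactant, `[CH2:6]=[CH:7][C@@H:1]([O:5][C:2](=[CH2:3])OC)C(C)=O`, is an open-chain molecule with no ring anywhere. O5 bridges two carbons, C2 on one side and C1 on the other. C2 is the inner carbon of a terminal alkene unit whose outer end is C3, a bare methylene carbon, and its remaining substituent is the methoxy group. C1 bears the vinyl group, with C7 attached to C1 and C6 as the methylene end. The acetyl group is joined to C1 through its carbonyl carbon, and neither that carbon nor its oxygen is a reacting atom. Read from one end, the reacting atoms run C3, C2, O5, C1, C7, C6: a chain of six atoms with a carbon-carbon double bond at each end and the two carbon-oxygen single bonds in the middle.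

C3-C6 forms, joining the two methylene ends. O5-C1 breaks. C2-O5 rises to a double bond, and C3-C2 drops to a single bond. C7-C6 drops to a single bond, and C1-C7 rises to a double bond.

In the product, `CO[C:2](=[O:5])[CH2:3][CH2:6]/[CH:7]=[CH:1]/C(C)=O`, C2 bears the carbonyl oxygen O5 and the methoxy group, which makes an ester group. The new C3-C6 bond links two methylene carbons. C1 now bears no oxygen from the old ether link and is no stereocentre: it is an alkene carbon with the acetyl group and one hydrogen, and its double bond to C7 is drawn trans.

Gas phase, electronic energies, barriers from the reactant at its lowest located minimum; the geometries come from B3LYP-D3(BJ)/def2-SVP. The transition state computed for this step is a boat. This step's barrier reads 18.8 kcal/mol at B3LYP-D3(BJ)/def2-SVP and 26.1 kcal/mol at ωB97M-V/def2-TZVP, a move by +7.3 kcal/mol. The class's own record, 2,091 steps computed alike: a median move of +6.1 kcal/mol, eight of ten from +4.8 kcal/mol to +7.6 kcal/mol: this step lies inside that span. What to allow for on a next step of this class computed alike: 1.5 kcal/mol around the barrier at B3LYP-D3(BJ)/def2-SVP with the class's median added, as in eight of ten or more of these steps. This step's own sum, 24.9 kcal/mol, misses its barrier at ωB97M-V/def2-TZVP by 1.2 kcal/mol: within the allowance.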